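`C[C:5](O)([C:9]#N)[C:2](O)=[O:6]`

The two reactants differ in one group only, the one attached to C2 beside the carbonyl oxygen O6: a hydroxy group in `C[C:5](O)([C:9]#N)[C:2](=[O:6])O`, an amino group in `C[C:5](O)([C:9]#N)[C:2](N)=[O:6]`. Everything else is common to both: C5 carries a methyl group, a hydroxy group and the cyano carbon C9, and it is bonded to C2.

The step, written for the hydroxy member as `C[C:5](O)([C:9]#N)[C:2](O)=[O:6]>>C/[C:5](O)=[C:2](/O)[O:6][C:9]#N` and for the amino member as `C[C:5](O)([C:9]#N)[C:2](N)=[O:6]>>C/[C:5](O)=[C:2](/N)[O:6][C:9]#N`, moves the cyano group from carbon to oxygen. C9-O6 forms and C5-C9 breaks. C5-C2 rises to a double bond, and C2-O6 drops to a single bond. The four reacting atoms C5, C2, O6 and C9 form a ring of four atoms at the transition state. The varied group therefore sits on a ring atom, C2. That atom takes part in neither the new bond nor the broken one. It is the neighbour of both O6, which receives the cyano carbon, and C5, which gives it up.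

Several questions are open. How high is the barrier of such a four-membered shift, and what does the exchange of the group on C2 do to it? Does the cyano carbon stand at the same distances from O6 and C5 in the two saddle points? Which reacting atom, if any, carries a different charge? Where does the step finish in energy?

A convention comes before any energy: unless something else is named, an energy here is an electronic energy at B3LYP-D3/TZVP in the gas phase, and a barrier is counted from the reactant as the data set optimised it on its own. The energies are the RGD1 data set's own, at B3LYP-D3/TZVP; the set assigned each saddle point to its reaction with a trained classifier and reports no path followed from any of them at a DFT level; bond orders and charges are ours, at B3LYP-D3(BJ)/def2-SVP on the data set's geometries.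

On the barrier, the calculation gives one clear statement: going from the amino member to the hydroxy member raises the barrier in electronic energy at B3LYP-D3/TZVP in the gas phase (above the reactant as the data set optimised it on its own) by 7.7 kcal/mol, from 84.7 kcal/mol to 92.4 kcal/mol.

The transition states are taken next, with one definition in place: by bond order is meant the Wiberg bond order in the IAO basis, by charge the IAO charge, at B3LYP-D3(BJ)/def2-SVP on the data set's geometries. O6 is directly bonded to C2, and the bond to ask about is C9-O6, then its counterpart C5-C9, and with them the charges on the migrating carbon and on the receiving oxygen. According to the calculation, the two members are about the same in the C9-O6 distance, the C5-C9 distance, the charge on C9 and the charge on O6, all at the transition state. As for the position of the saddle point between reactant and product, the transition state is late in both members.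

The other neighbour of C2 is C5, the carbon that gives up the cyano group. For this atom the calculation finds that the charge on C5 at the transition state of the hydroxy member, 0.09 e, is more positive than that at the transition state of the amino member, 0.06 e.

What remains is the energy of the product side, an enol cyanate in one case and its amino counterpart in the other. By the calculation, the reaction energy in electronic energy at B3LYP-D3/TZVP in the gas phase (between the molecules of the two sides, each as the data set optimised it on its own) for the amino member, 43.8 kcal/mol, is higher than that for the hydroxy member, 41.2 kcal/mol.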